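`Br[C:8]#[N+:6][O-:3].CC(C)N(C)[C:9]#[N:7]`

Bromine sits on C8 of `Br[C:8]#[N+:6][O-:3]`, and next to C8 stands N6, which carries O3. On `CC(C)N(C)[C:9]#[N:7]` the reacting carbon C9 bears a nitrogen with a methyl group and an isopropyl group. The whole step is drawn as `Br[C:8]#[N+:6][O-:3].CC(C)N(C)[C:9]#[N:7]>>CC(C)N(C)[c:9]1[o:3][n:6][c:8](Br)[n:7]1`.

As drawn, from left to right, this step is a 1,3-dipolar cycloaddition of a nitrile oxide to a nitrile.

What is each molecule? The first reactant is a chain of four heavy atoms, bromine, C8, N6 and O3, with a triple bond between C8 and N6, a formal positive charge on N6 and a formal negative charge on O3. The second reactant is a neutral nitrile: C9 is triply bonded to the terminal nitrogen N7. The right side holds one neutral molecule with a five-membered ring that runs O3, N6, C8, N7, C9 and back to O3.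

Which bonds are new? Two bonds form: C8-N7 closes one side of the ring, and O3-C9 closes the other.

Which bonds are gone? The two triple bonds of the left side are gone as triple bonds. C8-N6 and N7-C9 stand in the ring, each drawn double in a Kekulé structure of the product. The formal charges on N6 and O3 are absent there.

All energies are electronic energies in the gas phase; a reaction energy is the difference between the separate, relaxed molecules of the two sides; only the level of the energy changes: the geometries are those of B3LYP-D3(BJ)/def2-SVP.

For this step the calculation gives a reaction energy of -69.8 kcal/mol at M06-2X/def2-TZVP and of -74.4 kcal/mol at ωB97M-V/def2-TZVP: a shift of -4.6 kcal/mol.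

Among the 66 steps counted for this class, shifts run from -4.5 kcal/mol to -2.7 kcal/mol in eight cases of ten, with a median of -3.9 kcal/mol; among those counted, this step lies under that span.

With a further step of this class in hand, its reaction energy at M06-2X/def2-TZVP less 3.9 kcal/mol stands for the one at ωB97M-V/def2-TZVP, with a margin of 1.2 kcal/mol (how far the span above reaches from its median); that margin is on the change of level alone.

For this step the rule yields -69.8 kcal/mol less 3.9 kcal/mol, that is -73.7 kcal/mol; at ωB97M-V/def2-TZVP the calculation gives -74.4 kcal/mol; the difference, 0.7 kcal/mol, is inside the margin; since the margin is the span's longer side, a step beyond the end nearer the median can still lie inside it.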